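`CC(=O)N(C)[C:1]1=[CH:9][C:4](=[O:10])[C:3](=[O:7])[O:8]1>>CC(=O)N(C)[C:1]([CH:9]=[C:4]=[O:10])=[O:8].[C-:3]#[O+:7]`

`Cl[C:1]1=[CH:9][C:4](=[O:10])[C:3](=[O:7])[O:8]1>>Cl[C:1]([CH:9]=[C:4]=[O:10])=[O:8].[C-:3]#[O+:7]`

The two reactions shown share their class: either one, taken from left to right as drawn, is a loss of carbon monoxide from a furan-2,3-dione to an alpha-oxoketene.

Both reactions have one ring in common, five-membered and built from C1, C9, C4, C3 and O8, with O7 on C3 and O10 on C4. The left-hand side of each reaction holds this ring molecule alone. The right-hand side holds two molecules: an open chain and carbon monoxide, which is made of C3 and O7. Two bonds break, O8-C3 and C3-C4, so the ring is gone. The chain runs from C1 through C9 to C4 and ends in O10, with O8 now a carbonyl oxygen on C1. On the right-hand side, O8-C1 rises to a double bond, C4-C9 rises to a double bond, and C9-C1 drops to a single bond. C3-O7, a double bond on the left, is the triple bond of carbon monoxide on the right. One group is changed: the acetyl(methyl)amino member carries an acetyl(methyl)amino group, attached through its nitrogen, and the chloro member carries a chlorine atom in that position. This group stands on C1 on both sides, in the ring on the left and in the chain on the right, so it sits directly on an atom whose bonds change.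

The four numbers rest on the structures optimised at B3LYP-D3(BJ)/def2-SVP; two reaction energies within 1.0 kcal/mol of each other are too close to call; otherwise the more negative one is named as the lower; what is compared throughout is the electronic reaction energy in the gas phase; both reaction energies are defined alike: the difference between the separate, relaxed molecules of the two sides, with the left-hand side subtracted.

For the reaction energy at B3LYP-D3(BJ)/def2-SVP the calculation returns 15.4 kcal/mol for the acetyl(methyl)amino member and 7.3 kcal/mol for the chloro member, so that the chloro member lies 8.1 kcal/mol lower.

Taken at B3LYP-D3(BJ)/def2-TZVP, the reaction energy is 9.3 kcal/mol in the acetyl(methyl)amino member's case and 1.2 kcal/mol in the chloro member's: a difference of 8.1 kcal/mol, and the chloro member lies lower.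

The difference, the chloro member's reaction energy less the acetyl(methyl)amino member's, is what a formal exchange would cost or give: the chloro member's reaction forwards together with the acetyl(methyl)amino member's backwards.

The shifts from B3LYP-D3(BJ)/def2-SVP to B3LYP-D3(BJ)/def2-TZVP are -6.1 kcal/mol (the acetyl(methyl)amino member) and -6.1 kcal/mol (the chloro member); the difference is -8.1 kcal/mol both times: unchanged to the tenth.

The count for this class covers 345 pairs built from 238 reactions: a reaction energy shifts by 6.5 kcal/mol in the median, a difference by 0.3 kcal/mol (sizes only); eight in ten differences change by 0.7 kcal/mol at most; a lower member is named at B3LYP-D3(BJ)/def2-SVP in 200 pairs; at B3LYP-D3(BJ)/def2-TZVP that member stays lower in 190, gives way in none, and the call is too close in 10; that count includes this pair.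

For a pair of the class that was not counted, take the difference at B3LYP-D3(BJ)/def2-TZVP to be its value at B3LYP-D3(BJ)/def2-SVP: within 0.7 kcal/mol of that value eight times out of ten; of the 200 ranked pairs the ranking survives in 190; the 0.3 kcal/mol of a difference compares with 6.5 kcal/mol for a reaction energy on its own: at least double; the 0.7 kcal/mol reflects how the differences scatter, not how accurate either level is.

The rule holds exactly here: the difference is the same to the tenth at both settings; at B3LYP-D3(BJ)/def2-SVP as at B3LYP-D3(BJ)/def2-TZVP, the lower reaction energy belongs to the chloro member.

How often such an estimate holds was counted on some computed cases of the class; for further cases it may hold less often.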